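The groups at the reacting atoms can be read off the reaction as drawn: `CC[N-:2]/[N+:8](C)=[N:1]/C.COC(=O)[CH:5]=[CH2:3]>>CC[N:2]1[N:8](C)[N:1](C)[CH2:3][C@H:5]1C(=O)OC`.

As drawn, from left to right, this step is a 1,3-dipolar cycloaddition of an azimine to an alkene.

What does the azimine carry? Its chain of three nitrogen atoms runs N2, N8, N1. N2 bears an ethyl group and the formal negative charge. N8, the middle atom, bears a methyl group and the formal positive charge. N1 bears a methyl group and is drawn with a double bond to N8.

What does the alkene carry? It is methyl acrylate. C5 bears the methoxycarbonyl group and one hydrogen, and C3 is the methylene end.

Which bonds change? N1-C3 forms, and N2-C5 forms, the second joining the ethyl-bearing nitrogen to the ester-bearing carbon. C3-C5 drops to a single bond, and N1-N8 drops to a single bond.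

What stands at the end? The product `CC[N:2]1[C@H:5](C(=O)OC)[CH2:3][N:1](C)[N:8]1C` has a saturated ring of five atoms and carries no formal charge. In it C5 is a stereocentre, bonded to hydrogen, the ester group, N2 and C3.

Every barrier is taken from the separated molecules; all barriers rest on electronic energies from B3LYP-D3(BJ)/def2-SVP; the geometries are those optimised in the gas phase, and a solvent model enters by single-point energies on them. The transition state computed for this step is the exo one.

This step's barrier stands at 7.9 kcal/mol in the gas phase and at 8.5 kcal/mol in a conductor-like polarizable continuum model of acetonitrile; that makes a shift of +0.6 kcal/mol.

Among the steps counted for the class, 203 in all, the median of the shifts is +4.1 kcal/mol, and +1.7 kcal/mol to +6.3 kcal/mol is the span of eight in ten; this step is one of the counted; it lies below that span.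

With a further step of the class in view, the class's rule gives that step's barrier in the conductor-like model of acetonitrile as the one in the gas phase plus 4.1 kcal/mol, the margin being 2.4 kcal/mol, the span's greatest distance from the median; the margin speaks of the shift alone and leaves open whether the continuum model is right; the margin of this class is larger than half of its median shift (2.4 kcal/mol against 4.1 kcal/mol): in eight of ten counted steps the barrier shifts the same way, by +1.7 kcal/mol at one end and +6.3 kcal/mol at the other.

Carried out on this step, the rule gives 7.9 kcal/mol plus 4.1 kcal/mol, that is 12.0 kcal/mol; computed in the conductor-like model of acetonitrile, the barrier is 8.5 kcal/mol, a distance of 3.5 kcal/mol, outside the margin; the barrier in the gas phase, left as it is, lies 0.6 kcal/mol from the value computed in the conductor-like model of acetonitrile: nearer than the rule's estimate.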